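`CO[c:6]1o[cH:8][cH:5][cH:3]1.C/[N:7]=[CH:1]/c1cccnc1`

What happens to the cycloaddition of a methoxy-substituted furan with an imine when the group on C1 of the imine is a 3-pyridyl group in one reaction and a cyclopropyl group in the other?

What stays the same in both reactions is the furan, `CO[c:6]1o[cH:8][cH:5][cH:3]1`, the methyl group on N7 of the imine, and the set of atoms that react. The 3-pyridyl reaction is drawn as `CO[c:6]1o[cH:8][cH:5][cH:3]1.C/[N:7]=[CH:1]/c1cccnc1>>CO[C@@:6]12O[C@@H:8]([CH:5]=[CH:3]1)[N:7](C)[C@@H:1]2c1cccnc1`, and the cyclopropyl reaction as `CO[c:6]1o[cH:8][cH:5][cH:3]1.C/[N:7]=[CH:1]/C1CC1>>CO[C@:6]12O[C@H:8]([CH:5]=[CH:3]1)[N:7](C)[C@H:1]2C1CC1`. In each drawing, C6, the furan carbon that bears the methoxy group, is joined to C1: the new bond C6-C1 forms. At the other end, C8, the second carbon beside the ring oxygen, is joined to N7: the new bond C8-N7 forms. The drawn structures also show C3-C5 rising to a double bond, while C6-C3, C5-C8 and C1-N7 each drop to a single bond. At the transition state of each member the reacting atoms form a ring of six atoms, and the shape is exo.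

The one change sits directly on a reacting atom, as C1 is an atom that gains a bond. Three questions are open. What is the barrier of each member? What do the two forming bonds look like at each transition state? Where does each reaction end?

For all that comes, energies are given in electronic energy at ωB97M-V/def2-TZVP//B3LYP-D3(BJ)/def2-SVP in the gas phase and a barrier is counted from the separated molecules, unless something else is named. In the calculation, from the cyclopropyl member to the 3-pyridyl member the barrier in electronic energy above the separated molecules at ωB97M-V/def2-TZVP//B3LYP-D3(BJ)/def2-SVP in the gas phase goes down by 4.4 kcal/mol, from 31.4 kcal/mol to 27.0 kcal/mol.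

The varied group stands on C1. The bond to ask about next is therefore the one at that atom. At the computed transition state, C6-C1 at the transition state of the 3-pyridyl member, 2.32 Å, is longer than that bond at the transition state of the cyclopropyl member, 2.14 Å. The bond at the far end of the ring is C8-N7. Here, C8-N7 at the transition state of the 3-pyridyl member, 1.76 Å, is shorter than that bond at the transition state of the cyclopropyl member, 1.90 Å.

Lengths are one measure, and bond orders are another: the bond orders are of Wiberg's kind, in the IAO basis, at B3LYP-D3(BJ)/def2-SVP. How far have the two bonds come on average? The mean share of their change in bond order that the two forming bonds have made at the transition state of the cyclopropyl member, 49%, and that at the transition state of the 3-pyridyl member, 49%, are about the same. How evenly do they change? The synchronicity at the transition state of the cyclopropyl member, 0.92, is larger than that at the transition state of the 3-pyridyl member, 0.68. Within the 3-pyridyl member, C8-N7 is further along than C6-C1 at the transition state of the 3-pyridyl member. As for the place of the saddle point on the path, the transition state is central in both members.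

Where does each reaction end? The reaction energy in electronic energy between the separate, relaxed molecules of the two sides at ωB97M-V/def2-TZVP//B3LYP-D3(BJ)/def2-SVP in the gas phase for the cyclopropyl member, -5.2 kcal/mol, and that for the 3-pyridyl member, -4.5 kcal/mol, are about the same.

For the level of the geometries, the barrier in electronic energy above the separated molecules at B3LYP-D3(BJ)/def2-SVP in the gas phase for the 3-pyridyl member, 21.3 kcal/mol, is lower than that for the cyclopropyl member, 27.7 kcal/mol.

Which C6-C1 distance goes with which barrier in this pair?

In this pair the lower barrier in electronic energy above the separated molecules at ωB97M-V/def2-TZVP//B3LYP-D3(BJ)/def2-SVP in the gas phase goes with the longer C6-C1 distance at the transition state.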